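Take the dipole first, and read it as drawn: `CC(C)(C)[C:8]#[N+:7][N-:6]C`. You see a chain of three atoms, C8, N7 and N6. C8 carries a tert-butyl group and N6 carries a methyl group, while N7 stands between them with the formal positive charge and N6 holds the formal negative charge. Now its partner in our opening case, `FC(F)(F)[C:4]#[CH:3]`. What sits on the triple bond? At C3 there is a hydrogen, and at C4 a trifluoromethyl group. The reaction as drawn puts the two together: `CC(C)(C)[C:8]#[N+:7][N-:6]C.FC(F)(F)[C:4]#[CH:3]>>CC(C)(C)[c:8]1[n:7][n:6](C)[c:4](C(F)(F)F)[cH:3]1`.

Which bonds must form? Two of them: C8-C3 forms and N6-C4 forms. The carbon end of the chain finds the hydrogen-bearing end of the triple bond, and the methyl-bearing nitrogen finds the end that carries the group. The five atoms C8, N7, N6, C4 and C3 end up in one ring, which you can draw as `C[n:6]1[n:7][c:8](C(C)(C)C)[cH:3][c:4]1C(F)(F)F`, with the tert-butyl group on C8, the methyl group on N6 and the trifluoromethyl group on C4.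

What changes from member to member? One thing: the group on C4. The dipole is the same in all four. Draw the other three partners in this order: `[CH:3]#[C:4]SC`, `[CH:3]#[C:4]CO` and `[CH:3]#[C:4]OC`. Which atom touches C4? In the trifluoromethyl and hydroxymethyl members it is a carbon, one that bears three fluorines in the former and an oxygen with its hydrogen in the latter. In the methylthio member a sulfur touches C4, and in the methoxy member an oxygen, each with a methyl group behind it. You have two groups as drawn, then: a carbon on C4, or a heteroatom with a methyl group. In every case the variation sits directly on a reacting atom, the very atom that N6 has to reach, and C3 stands next to it.

What did the forecaster make of these drawings, with no number in hand? The forecaster reasoned that this dipole would be fairly electron-rich and that its barrier would drop most with an electron-poor triple bond. It expected that the trifluoromethyl group would pull strongly on the triple bond and give the lowest barrier. The forecaster thought that the methoxy group would act the other way and polarize the triple bond strongly, and it reasoned that this should still give a low barrier and second place. The forecaster judged that the methylthio group would polarize the triple bond less sharply, and it expected third place for that member. The forecaster argued that the hydroxymethyl group would have no conjugative effect on the triple bond, and it concluded that this member would have the highest barrier of the four. It reasoned that the hydroxyl group could also bind the complex of the two partners more tightly, which would raise a barrier counted from that complex.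

Now let the calculation speak. Unless the sentence names something else, read every energy as electronic energy at ωB97M-V/def2-TZVP on geometries from B3LYP-D3(BJ)/def2-SVP in the gas phase and every barrier as measured from the complex of the two partners. How high are the four barriers in the calculation? The blind forecast that the barriers would rise in the order the trifluoromethyl member, the methoxy member, the methylthio member and the hydroxymethyl member does not hold: in rising order of the barrier in electronic energy above the complex of the two partners at ωB97M-V/def2-TZVP//B3LYP-D3(BJ)/def2-SVP in the gas phase: the trifluoromethyl member, 5.7 kcal/mol; the methylthio member, 7.7 kcal/mol; the methoxy member, 11.5 kcal/mol, and the hydroxymethyl member, 12.0 kcal/mol, about the same. The whole span comes to a range of 6.3 kcal/mol between the lowest and the highest value of the barrier in electronic energy above the complex of the two partners at ωB97M-V/def2-TZVP//B3LYP-D3(BJ)/def2-SVP in the gas phase in the series. Beside that span stands a range of 6.7 kcal/mol between the lowest and the highest value of the barrier in electronic energy above the complex of the two partners at B3LYP-D3(BJ)/def2-SVP in the gas phase in the series.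

What moves with the barriers? Take one quantity at a time, beginning with the computed energy between the two ends of the path. In rising order of the reaction energy in electronic energy between the minima at the two ends of the path at ωB97M-V/def2-TZVP//B3LYP-D3(BJ)/def2-SVP in the gas phase: the methoxy member, -117.1 kcal/mol; the trifluoromethyl member, -115.0 kcal/mol; the methylthio member, -109.8 kcal/mol; the hydroxymethyl member, -105.4 kcal/mol. Does the reaction energy go along with the barrier here? Among the four members, in three of the five pairs that differ in both, the lower barrier in electronic energy above the complex of the two partners at ωB97M-V/def2-TZVP//B3LYP-D3(BJ)/def2-SVP in the gas phase goes with the lower reaction energy between the minima at the two ends of the path, in the other two with the higher: the two do not go one way together.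

Turn now to the saddle point itself, and look at the two new bonds. In the optimised structures, in rising order of the length of C8-C3 at the transition state: the hydroxymethyl member, 2.26 Å; the methylthio member, 2.31 Å; the methoxy member, 2.38 Å, and the trifluoromethyl member, 2.40 Å, about the same. On the nitrogen side you find N6-C4 measuring 2.43 Å at the transition state of the trifluoromethyl member and N6-C4 measuring 2.54 Å at the transition state of the methylthio member. Beside these stand N6-C4 measuring 2.55 Å at the transition state of the hydroxymethyl member and N6-C4 measuring 2.46 Å at the transition state of the methoxy member.

Charges are IAO charges and bond orders are Wiberg bond orders in the IAO basis, at B3LYP-D3(BJ)/def2-SVP. How far have the new bonds come at this point of the path? The transition state is early in all four members. In figures, on average the two forming bonds stand at 13% of their change in bond order at the transition state of the trifluoromethyl member, and on average the two forming bonds stand at 14% of their change in bond order at the transition state of the methoxy member. Next, on average the two forming bonds stand at 14% of their change in bond order at the transition state of the methylthio member, and on average the two forming bonds stand at 16% of their change in bond order at the transition state of the hydroxymethyl member. How evenly do the two bonds change? In rising order of the synchronicity at the transition state: the methylthio member, 0.82, and the hydroxymethyl member, 0.83, about the same; the methoxy member, 0.91, and the trifluoromethyl member, 0.94, about the same. Two members call for a word of their own. C8-C3 and N6-C4 are about equally far along at the transition state of the trifluoromethyl member, and C8-C3 and N6-C4 are about equally far along at the transition state of the methoxy member.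

That leaves the charges. Where do you look? At the two carbon atoms of the triple bond, starting with C3. The saddle point carries a charge of -0.19 e on C3 at the transition state of the trifluoromethyl member and a charge of -0.27 e on C3 at the transition state of the methylthio member. The remaining two show a charge of -0.25 e on C3 at the transition state of the hydroxymethyl member and a charge of -0.34 e on C3 at the transition state of the methoxy member. Does the charge on C3 go along with the barrier?

Among the four members, in every pair that differs in both, the lower barrier in electronic energy above the complex of the two partners at ωB97M-V/def2-TZVP//B3LYP-D3(BJ)/def2-SVP in the gas phase goes with the less negative charge on C3 at the transition state; in one further pair the barrier differs though that charge does not.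

Now C4, the atom that carries the group that varies. In the calculation, in rising order of the charge on C4 at the transition state: the methylthio member, -0.21 e; the trifluoromethyl member, -0.10 e; the hydroxymethyl member, -0.04 e; the methoxy member, 0.16 e. And the charge on C4?

Among the four members, in four of the five pairs that differ in both, the lower barrier in electronic energy above the complex of the two partners at ωB97M-V/def2-TZVP//B3LYP-D3(BJ)/def2-SVP in the gas phase goes with the more negative charge on C4 at the transition state, in the other one with the more positive.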